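`C[C:2](=O)[C@@H:4](N)[CH2:1]O`

The ring in which the bonds change, at the saddle point of this step, is made of four atoms, C1, C2, C4 and H1: `C[C:2](=O)[C@@H:4](N)[CH2:1]O>>N/[CH:4]=[CH:1]\O.C[CH:2]=O`. This step is classed by the bonds that change in it: a carbon-hydrogen bond forms, a carbon-carbon bond breaks, a carbon-hydrogen bond breaks and a carbon-carbon single bond becomes a double bond; the other members are steps that start from one molecule, taken from two public data sets and computed anew, that share this pattern. The sorting looks at the changing bonds and at which of them share an atom, at nothing beyond in the molecule; the members hold up to 10 non-hydrogen atoms. The reactant is one open-chain molecule of four carbons, `C[C:2](=O)[C@@H:4](N)[CH2:1]O`. C2 is the carbonyl carbon of a ketone and bears a methyl group, the oxygen and C4. C4 is a stereocentre and bears an amino group, a hydrogen, C2 and C1. C1 is a methylene carbon that bears a hydroxyl group, C4, H1 and a second hydrogen. In this step C4-C2 breaks, which parts the acetyl end of the molecule from the rest. C1-H1 breaks as well, and C2-H1 forms. C4-C1 rises to a double bond. Two molecules result. One is `N/[CH:4]=[CH:1]\O`, an amino-substituted enol: its new double bond joins C4, which now bears the amino group and one hydrogen, to C1, which bears the hydroxyl group and one hydrogen, and the two groups are drawn cis. The other is acetaldehyde, `C[CH:2]=O`, in which C2 bears the former H1 in place of C4. Measured from the minimum at the reactant end of the path, the two barriers share one level, B3LYP-D3(BJ)/def2-SVP in the gas phase, which also gave geometries and harmonic frequencies; in this class one molecule passes through the saddle point. Vibrations keep half a quantum each even at absolute zero: the zero-point energy; its change on the way to the saddle point goes into the barrier. The electronic barrier of this step, 73.3 kcal/mol, becomes 70.2 kcal/mol with zero-point energy: the correction amounts to -3.1 kcal/mol. Among 270 steps of this class the correction runs from -5.7 kcal/mol to -2.9 kcal/mol in four cases of five, with -3.7 kcal/mol as its median; the step told here lies inside that range. With only the electronic barrier of a further step in hand: take off 3.7 kcal/mol, keep 2.0 kcal/mol as margin; at least four of five counted steps lay inside. The rule's answer for this step is 69.6 kcal/mol, the calculated barrier 70.2 kcal/mol; they part by 0.6 kcal/mol: inside the margin.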